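In the step `C[C:5](C)=[N:8][CH:2](C)[CH:6](C)[OH:9]>>C[CH:6]=[O:9].C[CH:5](C)/[N:8]=[CH:2]\C`, two bonds have to break, O9-H9 and C6-C2, and one has to form, C5-H9. H9 travels from O9 to C5, the carbon that carries two methyl groups and stands double-bonded to N8 in the reactant. C6-O9 rises to a double bond, C2-N8 rises to a double bond, and C5-N8 drops to a single bond. With C6-C2 cut, the one molecule leaves as two: one holds C6 and O9, the other holds C5, N8 and C2. At the saddle point the reacting atoms form a ring of six atoms. That saddle point and the minima on both sides were optimised at B3LYP-D3(BJ)/def2-SVP in the gas phase; every other level here is a single point on those structures. How high does the saddle point stand, and how far does the number differ from level to level? What energy separates the two ends of the path at each level?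

Barriers are counted from the minimum at the reactant end of the path; unless something else is named they are given in electronic energy, in the gas phase, at B3LYP-D3(BJ)/def2-SVP. Three further levels are taken in turn, beginning with the one that shares its basis set with the geometry's own. For this change, in electronic energy in the gas phase, the change from B3LYP-D3(BJ)/def2-SVP to B3LYP/def2-SVP//B3LYP-D3(BJ)/def2-SVP moves the barrier, counted from the minimum at the reactant end of the path, by 0.8 kcal/mol, which counts as about the same. The next level differs in both functional and basis set, and in electronic energy in the gas phase, the change from B3LYP-D3(BJ)/def2-SVP to M06-2X/def2-TZVP//B3LYP-D3(BJ)/def2-SVP raises the barrier, counted from the minimum at the reactant end of the path, by 8.0 kcal/mol. The third level differs in the same two respects, and in electronic energy in the gas phase, the change from B3LYP-D3(BJ)/def2-SVP to ωB97M-V/def2-TZVP//B3LYP-D3(BJ)/def2-SVP raises the barrier, counted from the minimum at the reactant end of the path, by 8.7 kcal/mol. The barriers themselves come next, in the same order of levels, headed by the geometry's own. Keeping the structures of the saddle point and of the minima on both sides as B3LYP-D3(BJ)/def2-SVP gave them, the barrier in electronic energy above the minimum at the reactant end of the path in the gas phase is 46.3 kcal/mol at B3LYP-D3(BJ)/def2-SVP, 47.1 kcal/mol at B3LYP/def2-SVP, 54.2 kcal/mol at M06-2X/def2-TZVP and 55.0 kcal/mol at ωB97M-V/def2-TZVP.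

Now the reaction energies, in the same order. For the two ends of the path, the calculation yields a reaction energy in electronic energy between the minima at the two ends of the path at B3LYP-D3(BJ)/def2-SVP in the gas phase that comes to 7.1 kcal/mol. Beside it stands a reaction energy in electronic energy between the minima at the two ends of the path at B3LYP/def2-SVP//B3LYP-D3(BJ)/def2-SVP in the gas phase that comes to 5.2 kcal/mol. The remaining two levels yield a reaction energy in electronic energy between the minima at the two ends of the path at M06-2X/def2-TZVP//B3LYP-D3(BJ)/def2-SVP in the gas phase that comes to 11.2 kcal/mol and a reaction energy in electronic energy between the minima at the two ends of the path at ωB97M-V/def2-TZVP//B3LYP-D3(BJ)/def2-SVP in the gas phase that comes to 9.5 kcal/mol.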